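Bonds to make and break in `C[c:5]1[n:10][n:4][cH:7][n:11][n:6]1.C[C:3](C1CC1)=[CH2:1]>>C[C@:5]12[N:10]=[N:4][C@H:7]([N:11]=[N:6]1)[CH2:1][C@:3]2(C)C1CC1`: C5-C3 forms, C7-C1 forms, and as drawn nothing breaks outright. The two partners are the azine `Cc1nncnn1` and the alkene `C=C(C)C1CC1`, and the product is `C[C@]1(C2CC2)C[C@H]2N=N[C@]1(C)N=N2`.

As drawn, from left to right, this step is a Diels-Alder reaction of an azine with an alkene.

Now the step atom by atom, so I can rebuild it from the labels later. The azine is a single six-membered ring of four nitrogens and two carbons, and going round it the order is C5, N10, N4, C7, N11, N6, then back to C5. So C5 and C7 stand opposite each other in the ring, and each has two ring nitrogens as neighbours: N6 and N10 at C5, N4 and N11 at C7. C5 carries a methyl group and C7 carries a hydrogen. That one group is the whole substitution on this ring.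

The alkene has its double bond between C1 and C3. C1 is a methylene end with two hydrogens. C3 carries a methyl group and a cyclopropyl group, and it has no hydrogen. The cyclopropyl group is a three-membered carbon ring, joined through one of its carbons, and none of its bonds is among those that change.

Pairing the ends: the methyl-bearing C5 meets C3, the carbon with two groups on it, and the hydrogen-bearing C7 meets the methylene end C1. So the two carbons with no hydrogen become neighbours. In the product C5 holds its methyl group, N6, N10 and C3. C3 holds C5, C1, its methyl group and the cyclopropyl group. C7 holds its hydrogen, N4, N11 and C1, and C1 is still a methylene, now between C3 and C7.

The remaining changes are changes of order. C3-C1 drops to a single bond. In the old ring, C5-N6, C5-N10, N4-C7 and N11-C7 each drop to a single bond, while N6-N11 and N10-N4 each rise to a double bond. C5 and C7 end up as the two bridgeheads of a bicyclic cage, joined by three bridges of two atoms each: N10 and N4, N6 and N11, C3 and C1.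

Energies are electronic, at B3LYP-D3(BJ)/def2-SVP in the gas phase, counted from the complex of the two partners; how far a bond has come means the share made of its change in Wiberg bond order between the path's two ends. The barrier comes to 18.3 kcal/mol, the reaction energy to -10.7 kcal/mol. The saddle point in numbers: C5-C3 2.43 Å (bond order 0.24) and C7-C1 1.98 Å (bond order 0.47). At the saddle point the two forming bonds have come 38% of their way on the mean; its class, 210 steps computed alike, has a median of 42%, with eight of ten from 39% to 44%: this step lies at the lower edge of that span, within a point of its end. Up to a reaction energy of -7.0 kcal/mol, their median, these steps make up the more downhill half, with saddle points at a median of 41%; the other half at 43%: in this class the bonds have come less far at the saddle points of the more downhill steps; this step is of the more downhill half. Beside two other classes computed alike, from the most downhill on, each with its median reaction energy and the median of how far the bonds have come at its saddle points: 67 steps of the kind an allylboration of an aldehyde: -36.4 kcal/mol, 38%; 90 steps of the kind a [3,3]-sigmatropic rearrangement of an allylic imidate to an amide (the Overman type): -19.1 kcal/mol, 45%; this step's own class, 210 steps: -7.0 kcal/mol, 42%. In this step's class the bonds have come within 3 points of the class's median in eight of ten or more of the steps: so much to allow for on a next step of the class; less far the more downhill that next step is. This step's reaction energy is better taken from ωB97M-V/def2-TZVP, which on the same geometries gives -16.7 kcal/mol. At ωB97M-V/def2-TZVP the median reaction energy for this step's class would be about -13 kcal/mol in place of -7.0 kcal/mol.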